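Question: how does `C#CCC(=O)OC` split into `C=C=O` and `C#COC`, where along the path does the transition state lie, and in what sequence do the bonds change?

Start with the drawn structure, `C#[C:5][CH2:1][C:8](=O)[O:3]C`. C1 is a methylene carbon that stands between two groups. On one side it is bonded to C5, the inner carbon of a terminal alkyne. On the other side it is bonded to C8, the carbonyl carbon of a methyl ester. C8 carries the carbonyl oxygen and the ester oxygen O3, and O3 carries the methyl group. In the labelled reaction, `C#[C:5][CH2:1][C:8](=O)[O:3]C>>O=[C:8]=[CH2:1].C#[C:5][O:3]C`, O3-C5 forms, C1-C5 breaks and C8-O3 breaks. C1-C8 rises to a double bond, which gives the two-carbon product with its cumulated double bonds. The methoxy group ends up on the alkyne. The reacting atoms C1, C5, O3 and C8 form a ring of four atoms at the transition state.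

What would one expect from the structures alone? The forecaster reasoned that two single bonds are given up for one new single bond, and that a four-centre arrangement should offer no orbital advantage. It therefore expected a very costly climb. The forecaster thought that O3 could begin to bond to C5 while C1-C5 was still largely intact. It reasoned that C8 would then let go of O3 readily, since C1 could start to donate into C8. C1-C5 was expected to give way at the end, once C5 and C1 had taken on their new roles. The forecaster judged that the making of O3-C5 and the cleavage of C1-C5 would be far enough apart for a path in two stages over a single saddle point. Because it expected the products to lie above the reactant in energy, it guessed that the transition state would be late.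

Now the calculation, followed from the reactant end. Two conventions come before any value. For the energies, barriers are counted from the minimum at the reactant end of the path; unless something else is named they are given in electronic energy, in the gas phase, at B3LYP-D3(BJ)/def2-SVP. For the bonds, by bond order is meant the Wiberg bond order in the IAO basis, by charge the IAO charge.

The place to look at is the top of the path, with all three forming or breaking bonds of the four-membered ring in view: 49% into the stretch of the path in which the bonds change, the electronic energy at B3LYP-D3(BJ)/def2-SVP in the gas phase stands at 87.4 kcal/mol above the minimum at the reactant end of the path; O3-C5 is 1.46 Å long (bond order 0.82), C1-C5 is 1.57 Å long (0.84), C8-O3 is 1.97 Å long (0.30). As to location, the transition state lies at 49% of the stretch of the path in which the bonds change. On this position, the blind forecast that the transition state would be late does not hold: judged by how far the bond changes have come, the transition state is central.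

The height of the climb comes out as an 87.4 kcal/mol barrier in electronic energy above the minimum at the reactant end of the path at B3LYP-D3(BJ)/def2-SVP in the gas phase. On the same geometries, the second method gives a 90.2 kcal/mol barrier in electronic energy above the minimum at the reactant end of the path at ωB97M-V/def2-TZVP//B3LYP-D3(BJ)/def2-SVP in the gas phase. The blind forecast of 72.0 kcal/mol for the barrier in electronic energy above the minimum at the reactant end of the path at B3LYP-D3(BJ)/def2-SVP in the gas phase was 15.4 kcal/mol too low.

Do the bonds change together or one after the other? Each bond has a point where its change is midway. For the new bond, O3-C5 reaches half of its change at 30% of the stretch of the path in which the bonds change. For the ester bond, C8-O3 reaches half of its change at 35% of that stretch. For the carbon-carbon bond, C1-C5 reaches half of its change at 78% of that stretch. At the saddle point itself, O3-C5 is further along than C1-C5 at the transition state, and at the transition state, C1-C5 is less advanced than C8-O3. The sequence: the blind forecast that O3-C5 would change before C1-C5 along the path holds: along the path C1-C5 lags behind O3-C5. Concerning the ester bond, along the path C1-C5 lags behind C8-O3. Regarding the shape of the path, the blind forecast that the path would run in two stages does not hold: the path runs in one stage.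

What remains is the product end, where the two fragments can be inspected through the same three bonds: 100% into the stretch of the path in which the bonds change, the electronic energy at B3LYP-D3(BJ)/def2-SVP in the gas phase stands at 66.9 kcal/mol above the minimum at the reactant end of the path; O3-C5 is 1.31 Å long (bond order 1.12), C1-C5 is 2.27 Å long (0.12), C8-O3 is 2.56 Å long (0.01).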